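`[BH3-:1][NH3+:7].CC(C)[C:4](C1CC1)=[O:5]`

I have to make H7-O5 and H1-C4, and I have to break H7-N7 and B1-H1, all in this reaction: `[BH3-:1][NH3+:7].CC(C)[C:4](C1CC1)=[O:5]>>[BH2:1][NH2:7].CC(C)[C@@H:4](C1CC1)[OH:5]`. As drawn, from left to right, this step is a transfer of two hydrogens from an amine borane to a carbonyl group.

I take the structures one at a time. The left side holds two molecules. In the amine borane, boron B1 is joined to nitrogen N7. B1 carries three hydrogens, and H1 is one of them. N7 carries three hydrogens, and H7 is one of them. B1 has a formal negative charge and N7 a formal positive one. In the other molecule, the carbonyl carbon C4 is double-bonded to O5 and bears two groups. One is an isopropyl group. The other is a cyclopropyl group, a ring of three carbons. Neither group is drawn as changing.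

Now the right side, which also holds two molecules. The former H1 is bonded to C4 and the former H7 is bonded to O5. C4-O5 drops to a single bond. B1 and N7 stay joined, with two hydrogens each and no formal charges. So H1 goes from B1 to C4, and H7 goes from N7 to O5. Those two atoms are what I track. I commit to that and walk the path from the reactant end.

I fix the conventions now. Unless something else is named, an energy here is an electronic energy at B3LYP-D3(BJ)/def2-SVP in the gas phase, and a barrier is counted from the complex of the two partners. Bond orders are Wiberg bond orders in the IAO basis.

I look at H7 and H1 and the four bonds they belong to. 2% into the stretch of the path in which the bonds change, the electronic energy at B3LYP-D3(BJ)/def2-SVP in the gas phase stands at 6.3 kcal/mol above the complex of the two partners; H7-O5 is 1.65 Å long (bond order 0.11), H1-C4 is 2.05 Å long (0.05), H7-N7 is 1.04 Å long (0.79), B1-H1 is 1.22 Å long (0.91).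

Where does the transition state lie? The transition state comes at 39% of the stretch of the path in which the bonds change. Judged by how far the bond changes have come, the transition state is early.

How do the two bonds to H7 stand at that point? At the transition state, H7-O5 and H7-N7 are about equally far along. And the two bonds to H1? At the transition state, B1-H1 and H1-C4 are about equally far along.

Do H7-O5 and H7-N7 change together or one after the other? Along the path H7-O5 and H7-N7 change together. Where along the stretch does each of them reach its midpoint? H7-O5 is half changed at 43% of the stretch of the path in which the bonds change, and H7-N7 is half changed at 44% of that stretch. At what point do B1-H1 and H1-C4 reach theirs? B1-H1 is half changed at 40% of that stretch, and H1-C4 is half changed at 41% of that stretch. The path has a single stage.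

How high is the climb to the transition state? The calculation gives a barrier of 14.1 kcal/mol in electronic energy above the complex of the two partners at B3LYP-D3(BJ)/def2-SVP in the gas phase. Beside it stands a barrier of 17.2 kcal/mol in electronic energy above the complex of the two partners at ωB97M-V/def2-TZVP//B3LYP-D3(BJ)/def2-SVP in the gas phase.

I return to H7-O5, H1-C4, H7-N7 and B1-H1. 100% into the stretch of the path in which the bonds change, the electronic energy at B3LYP-D3(BJ)/def2-SVP in the gas phase stands at 4.4 kcal/mol below the complex of the two partners; H7-O5 is 0.97 Å long (bond order 0.80), H1-C4 is 1.11 Å long (0.86), H7-N7 is 1.96 Å long (0.07), B1-H1 is 1.91 Å long (0.07). At 100% of that stretch the path is not yet at its end: the energy there lies 3.5 kcal/mol above the minimum at the product end of the path. The step carries a reaction energy of -7.9 kcal/mol in electronic energy between the minima at the two ends of the path at B3LYP-D3(BJ)/def2-SVP in the gas phase.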